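What has to happen to the bonds in `CC[N+:5](=[CH2:6])[O-:4].C[N:3]=[CH2:2]>>CC[N:5]1[CH2:6][N:3](C)[CH2:2][O:4]1`, and how high is the barrier of this step?

Two bonds have to be made, C6-N3 and O4-C2. As drawn, from left to right, this step is a 1,3-dipolar cycloaddition of a nitrone to an imine. Look at the nitrone, `[CH2:6]=[N+:5]([O-:4])CC`: N5 carries the ethyl group and a formal positive charge, O4 carries a formal negative charge, and C6 is a methylene end doubly bonded to N5. The imine, `[CH2:2]=[N:3]C`, has a methyl group on N3 and a methylene end, C2, doubly bonded to N3. Each of these double bonds gives way as the new bonds form: C6-N5 drops to a single bond, and N3-C2 drops to a single bond. The product, `CC[N:5]1[CH2:6][N:3](C)[CH2:2][O:4]1`, holds a new uncharged ring of five atoms, in which N3 now bears C6 as well as C2 and its methyl group, O4 bears C2, and N5 and O4 carry no formal charge.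

Measured from the separated molecules, the two barriers share one level, B3LYP-D3(BJ)/def2-SVP, which also gave geometries and harmonic frequencies; each gas counts as ideal, 1 atm, 298.15 K; in this class two molecules meet at the saddle point. A Gibbs free energy of activation adds to the electronic barrier the changes in zero-point energy, thermal enthalpy and, times minus the temperature, entropy. In free energy the barrier of this step reads 24.6 kcal/mol, in electronic energy 10.6 kcal/mol: they differ by the correction, +14.0 kcal/mol. +12.8 kcal/mol is the entropy term by itself: where two molecules moved and turned freely, one unit does so at the saddle point, and the rest has become vibration. Four in five of 64 counted steps of the class show a correction from +14.4 kcal/mol to +15.8 kcal/mol, median +15.0 kcal/mol; this step's correction lies under that range. On a further step of the class add 15.0 kcal/mol to the electronic barrier and keep a margin of 0.8 kcal/mol: that held in at least four of five counted steps. This step's own sum, 25.6 kcal/mol, misses the computed 24.6 kcal/mol by 1.0 kcal/mol: outside the margin. The transition state computed for this step is the exo one; the endo one lies lower in energy.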